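In `CC[C@@H:3]([CH2:5]C1OCCO1)[O:8][C:9](SC)=[S:6]>>CC/[CH:3]=[CH:5]/C1OCCO1.CS[C:9](=[O:8])[SH:6]`, C3 carries an ethyl group, one hydrogen and, through O8, a methyl xanthate group, while its neighbour C5 carries the dioxolane ring.

As drawn, from left to right, this step is a Chugaev elimination.

On the left stands one molecule. C3 is a stereocentre as drawn, and C5 is a methylene carbon, one of whose hydrogens is H5. The xanthate group runs from O8 to C9, which holds S6 as its thione sulfur and also bears a methylsulfanyl group. The dioxolane ring is five-membered, with two oxygens flanking the carbon bonded to C5.

On the right stand two molecules. One is an alkene, with a trans double bond between C3 and C5, the ethyl group on C3 and the dioxolane ring on C5. In the other, C9 holds O8 as a carbonyl oxygen, S6 as a thiol sulfur bearing the former H5, and the methylsulfanyl group.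

The H5-S6 bond is new on the product side; the H5-C5 and C3-O8 bonds are gone. H5 passes from C5 to S6. C5-C3 rises to a double bond, O8-C9 rises to a double bond, and C9-S6 drops to a single bond. At the transition state, the reacting atoms form a ring of six atoms.

By reaction energy is meant the difference between the separate, relaxed molecules of the two sides; the energies are electronic, in the gas phase; the two levels differ in how the energy is computed, not in the structures: the geometries are those of B3LYP-D3(BJ)/def2-SVP. At B3LYP-D3(BJ)/def2-SVP this step's reaction energy is 19.0 kcal/mol; at B3LYP-D3(BJ)/def2-TZVP it is 11.6 kcal/mol: a shift of -7.4 kcal/mol. In this class, with 224 steps counted, the median shift is -6.0 kcal/mol and eight of ten fall between -7.4 kcal/mol and -5.0 kcal/mol; this step, one of those counted, lies at the lower end of that span. For a further step of this class, take 6.0 kcal/mol off the value at B3LYP-D3(BJ)/def2-SVP, and the result estimates that step's reaction energy at B3LYP-D3(BJ)/def2-TZVP, allowing 1.4 kcal/mol, as far as that span reaches from the median; the margin is on the shift between the two levels alone, not on how accurate either level is. This step by the rule: 19.0 kcal/mol less 6.0 kcal/mol comes to 13.0 kcal/mol; the calculation at B3LYP-D3(BJ)/def2-TZVP has 11.6 kcal/mol; the two values lie 1.4 kcal/mol apart, inside the margin; without the median shift the two values lie 7.4 kcal/mol apart.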